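Which bonds have to be made and broken in this step, atom label by atom label? Start from the reaction as drawn: `[H]/N=C(/C)[CH:2]([CH3:5])[CH:7](O)/[CH:4]=[N:3]/[H]>>[H]/N=C(/C)[CH:2]=[CH2:5].O/[CH:7]=[CH:4]/[NH2:3]`. Its class: steps of two public data sets, computed anew, in which bonds between the same elements form, break and change their order in the same pattern.

Take the reactant, `[H]/N=C(/C)[CH:2]([CH3:5])[CH:7](O)/[CH:4]=[N:3]/[H]`, and you have an open chain with two imine groups and a hydroxyl group. Find C2 in the labelled form. It bears one hydrogen, the methyl group of C5, and an imine carbon that carries a second methyl group and a double bond to a nitrogen with its own hydrogen. Its fourth bond goes to C7. C7 bears the hydroxyl group and one hydrogen, and it is joined to C4. C4 is the carbon of the other imine: it bears one hydrogen and a double bond to N3, and N3 carries one hydrogen. H5 is one of the three hydrogens on C5.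

So what has to happen? N3-H5 forms: the imine nitrogen N3 takes H5 from the methyl group. C5-H5 breaks. C2-C7 breaks, and that cuts the chain into two molecules. Three bonds change their order as well: C2-C5 rises to a double bond, C7-C4 rises to a double bond, and N3-C4 drops to a single bond. The hydroxyl group on C7 and the imine on C2 take no part in these changes. Which atoms are involved? N3, C4, C7, C2, C5 and H5: at the saddle point these reacting atoms form a ring of six atoms.

What is new in the products? You get `[H]/N=C(/C)[CH:2]=[CH2:5]`, which ends in a methylene group at C5, and `N/C=C/O`, which holds the hydroxyl group and an amino group, one on each end of its new double bond.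

Counted from the minimum at the reactant end of the path: electronic energies, gas phase, geometries from B3LYP-D3(BJ)/def2-SVP throughout. This step's barrier is 50.5 kcal/mol at M06-2X/def2-TZVP and 53.1 kcal/mol at ωB97M-V/def2-TZVP: it moves by +2.6 kcal/mol. Its class, 41 steps computed alike, has a median of +1.7 kcal/mol for that change, with eight of ten from +0.6 kcal/mol to +2.3 kcal/mol: this step lies over the upper end of that span. The barrier at M06-2X/def2-TZVP with the class's median added came within 1.1 kcal/mol of the barrier at ωB97M-V/def2-TZVP in eight of ten or more of these steps: allow for as much on a next step of the class. For this step too the sum came within the allowance: 52.2 kcal/mol, 0.9 kcal/mol from its barrier at ωB97M-V/def2-TZVP; the allowance is the longer of the span's two sides, so a step beyond the span's nearer end can still lie within the allowance; without the median added the miss is 2.6 kcal/mol; this step is itself among the 41 steps counted.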